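I begin with the groups on the reacting atoms of `[CH3:9][OH:8].COC(C/[CH:7]=[N:3]/C)OC>>[CH2:9]=[O:8].COC(C[CH2:7][NH:3]C)OC`. C9 carries O8 and H9. O8 carries H8. C7 is double-bonded to N3. N3 carries a methyl group. C7 carries a methylene chain that ends in a carbon with two methoxy groups.

The step drawn here, read from left to right, is an uncatalysed transfer of two hydrogens from an alcohol to an imine.

I write down what must change. H9-C7 forms and H8-N3 forms. H9-C9 breaks and O8-H8 breaks. C9-O8 rises to a double bond. C7-N3 drops to a single bond.

Now the expectations from the structures. The forecaster reasoned that the groups near the reacting atoms would have a mild influence. It reasoned that the hydrogen on C9 had no adjacent group to activate it. The forecaster argued that the carbon-hydrogen bond of the donor was strong and that the barrier would stay high. I turn to the far end of the step. The forecaster reasoned that taking hydrogen out of the alcohol would cost more than adding it across the imine would return. It concluded that the step would end uphill.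

Time for a number. Energies are given in electronic energy at ωB97M-V/def2-TZVP//B3LYP-D3(BJ)/def2-SVP in the gas phase, unless something else is named, and a barrier is counted from the separated molecules. I start from the bare saddle point, where the calculation gives a barrier in electronic energy above the separated molecules at ωB97M-V/def2-TZVP//B3LYP-D3(BJ)/def2-SVP in the gas phase that comes to 29.2 kcal/mol. For the height of the climb, the blind forecast of 38.0 kcal/mol for the barrier in electronic energy above the separated molecules at ωB97M-V/def2-TZVP//B3LYP-D3(BJ)/def2-SVP in the gas phase was 8.8 kcal/mol too high.

I keep this saddle point and change the kind of energy. With zero-point energy I have a barrier in electronic energy with zero-point energy above the separated molecules at ωB97M-V/def2-TZVP//B3LYP-D3(BJ)/def2-SVP in the gas phase that comes to 28.0 kcal/mol. For enthalpy I have a barrier in enthalpy above the separated molecules at ωB97M-V/def2-TZVP//B3LYP-D3(BJ)/def2-SVP in the gas phase that comes to 26.9 kcal/mol.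

The free energy of activation is the gap in free energy between the saddle point and the separated molecules. I commit to the plain harmonic treatment at once, and it gives a barrier in free energy (harmonic, 1 atm) above the separated molecules at ωB97M-V/def2-TZVP//B3LYP-D3(BJ)/def2-SVP in the gas phase that comes to 39.9 kcal/mol. The treatment of the low modes gives a barrier in free energy (low modes after Grimme, 1 atm) above the separated molecules at ωB97M-V/def2-TZVP//B3LYP-D3(BJ)/def2-SVP in the gas phase that comes to 40.2 kcal/mol. Changing the standard state gives a barrier in free energy (harmonic, 1 M) above the separated molecules at ωB97M-V/def2-TZVP//B3LYP-D3(BJ)/def2-SVP in the gas phase that comes to 38.0 kcal/mol. Both changes in one number give a barrier in free energy (low modes after Grimme, 1 M) above the separated molecules at ωB97M-V/def2-TZVP//B3LYP-D3(BJ)/def2-SVP in the gas phase that comes to 38.3 kcal/mol.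

Now I keep the geometries and change the method. On the geometries optimised at B3LYP-D3(BJ)/def2-SVP, the saddle point's and those of the minima on both sides, the barrier in electronic energy above the separated molecules in the gas phase comes to 18.6 kcal/mol at B3LYP-D3(BJ)/def2-SVP, 21.1 kcal/mol at B3LYP-D3(BJ)/6-31G(d), 27.1 kcal/mol at ωB97X-D/6-311+G(d,p), 27.3 kcal/mol at ωB97X-D/def2-TZVP and 29.2 kcal/mol at ωB97M-V/def2-TZVP. I take the shifts one at a time. One keeps the functional: going from B3LYP-D3(BJ)/def2-SVP to B3LYP-D3(BJ)/6-31G(d)//B3LYP-D3(BJ)/def2-SVP, in electronic energy in the gas phase, raises the barrier, counted from the separated molecules, by 2.5 kcal/mol. The next changes it: going from B3LYP-D3(BJ)/def2-SVP to ωB97X-D/6-311+G(d,p)//B3LYP-D3(BJ)/def2-SVP, in electronic energy in the gas phase, raises the barrier, counted from the separated molecules, by 8.5 kcal/mol. Then the third: going from B3LYP-D3(BJ)/def2-SVP to ωB97X-D/def2-TZVP//B3LYP-D3(BJ)/def2-SVP, in electronic energy in the gas phase, raises the barrier, counted from the separated molecules, by 8.7 kcal/mol.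

Solvent comes last, with two media and two models each. Going from the gas phase to a conductor-like polarizable continuum model of acetonitrile at B3LYP-D3(BJ)/def2-SVP, in electronic energy, raises the barrier, counted from the separated molecules, by 1.3 kcal/mol. Same medium, other model: going from the gas phase to the SMD (solvation model based on density) continuum model of acetonitrile at B3LYP-D3(BJ)/def2-SVP, in electronic energy, moves the barrier, counted from the separated molecules, by 0.7 kcal/mol, which counts as about the same. Then the second medium: going from the gas phase to a conductor-like polarizable continuum model of toluene at B3LYP-D3(BJ)/def2-SVP, in electronic energy, moves the barrier, counted from the separated molecules, by 0.8 kcal/mol, which counts as about the same. Its other model: going from the gas phase to the SMD (solvation model based on density) continuum model of toluene at B3LYP-D3(BJ)/def2-SVP, in electronic energy, moves the barrier, counted from the separated molecules, by 0.1 kcal/mol, which counts as about the same.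

Where does the step lead? The path has a reaction energy in electronic energy between the minima at the two ends of the path at ωB97M-V/def2-TZVP//B3LYP-D3(BJ)/def2-SVP in the gas phase that comes to 5.9 kcal/mol. I also note a reaction energy in electronic energy between the minima at the two ends of the path at B3LYP-D3(BJ)/def2-SVP in the gas phase that comes to 6.6 kcal/mol. The step has a reaction energy in electronic energy between the separate, relaxed molecules of the two sides at ωB97M-V/def2-TZVP//B3LYP-D3(BJ)/def2-SVP in the gas phase that comes to 0.6 kcal/mol. The blind forecast of 4.0 kcal/mol for the reaction energy in electronic energy between the separate, relaxed molecules of the two sides at ωB97M-V/def2-TZVP//B3LYP-D3(BJ)/def2-SVP in the gas phase was 3.4 kcal/mol too high.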